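The ring in which the bonds change has six atoms at the saddle point of `C[C:3](=[CH2:8])[O:5][CH2:7][C:2]#[C:6]c1c(F)c(F)c(F)c(F)c1F>>C[C:3]([CH2:8][C:6](c1c(F)c(F)c(F)c(F)c1F)=[C:2]=[CH2:7])=[O:5]`, and it runs C8, C3, O5, C7, C2, C6 and back to C8.

As drawn, from left to right, this step is a propargyl Claisen-type [3,3]-sigmatropic rearrangement to an allene.

What do the drawn structures require of these atoms? In the reactant, C3 carries a methyl group, O5 and a double bond to the methylene end C8. O5 is bonded to the methylene carbon C7, C7 is bonded to C2, and C2 is joined by a triple bond to C6, which bears the pentafluorophenyl ring. C8-C6 forms. O5-C7 breaks. C3-O5 rises to a double bond, and C8-C3 drops to a single bond. C7-C2 rises to a double bond, and C2-C6 drops to a double bond. The product carries a ketone at C3 and an allene running through C7, C2 and C6, with the pentafluorophenyl ring on C6.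

Where do the structures of the calculation come from? The saddle point and the minima on both sides were optimised at B3LYP-D3(BJ)/def2-SVP in the gas phase. Each of the four other levels here is a single point on those structures. Two questions stay open. What does going to each of these levels do to the barrier of this step? And what barrier and reaction energy does each level then give? Unless the sentence names something else, read every energy as electronic energy at B3LYP-D3(BJ)/def2-SVP in the gas phase and every barrier as measured from the reactant at its lowest located minimum.

Begin with the first single point. What happens to the barrier there? Going from B3LYP-D3(BJ)/def2-SVP to B3LYP/6-31G(d)//B3LYP-D3(BJ)/def2-SVP, in electronic energy in the gas phase, raises the barrier, counted from the reactant at its lowest located minimum, by 2.4 kcal/mol.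

The next single point keeps the basis set of the geometry's own level. Going from B3LYP-D3(BJ)/def2-SVP to PBE0-D3(BJ)/def2-SVP//B3LYP-D3(BJ)/def2-SVP, in electronic energy in the gas phase, raises the barrier, counted from the reactant at its lowest located minimum, by 1.5 kcal/mol.

Two levels remain, and they share one functional and differ in basis set. Going from B3LYP-D3(BJ)/def2-SVP to M06-2X/6-311+G(d,p)//B3LYP-D3(BJ)/def2-SVP, in electronic energy in the gas phase, raises the barrier, counted from the reactant at its lowest located minimum, by 4.7 kcal/mol. For the other of the pair, going from B3LYP-D3(BJ)/def2-SVP to M06-2X/def2-TZVP//B3LYP-D3(BJ)/def2-SVP, in electronic energy in the gas phase, raises the barrier, counted from the reactant at its lowest located minimum, by 6.4 kcal/mol.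

With the shifts settled, how high is the barrier itself at each level? The step starts from a barrier that comes to 27.0 kcal/mol in electronic energy above the reactant at its lowest located minimum at B3LYP-D3(BJ)/def2-SVP in the gas phase. The first single point yields a barrier that comes to 29.4 kcal/mol in electronic energy above the reactant at its lowest located minimum at B3LYP/6-31G(d)//B3LYP-D3(BJ)/def2-SVP in the gas phase. Next comes a barrier that comes to 28.5 kcal/mol in electronic energy above the reactant at its lowest located minimum at PBE0-D3(BJ)/def2-SVP//B3LYP-D3(BJ)/def2-SVP in the gas phase. The calculation then arrives at a barrier that comes to 31.7 kcal/mol in electronic energy above the reactant at its lowest located minimum at M06-2X/6-311+G(d,p)//B3LYP-D3(BJ)/def2-SVP in the gas phase. The last single point yields a barrier that comes to 33.4 kcal/mol in electronic energy above the reactant at its lowest located minimum at M06-2X/def2-TZVP//B3LYP-D3(BJ)/def2-SVP in the gas phase.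

What separates the two ends of the step, the ether and the allene ketone? On the geometry's own level, the step has a reaction energy that comes to -23.9 kcal/mol in electronic energy between the reactant and the product, each at its lowest located minimum at B3LYP-D3(BJ)/def2-SVP in the gas phase. The first single point yields a reaction energy that comes to -20.7 kcal/mol in electronic energy between the reactant and the product, each at its lowest located minimum at B3LYP/6-31G(d)//B3LYP-D3(BJ)/def2-SVP in the gas phase. Next comes a reaction energy that comes to -24.5 kcal/mol in electronic energy between the reactant and the product, each at its lowest located minimum at PBE0-D3(BJ)/def2-SVP//B3LYP-D3(BJ)/def2-SVP in the gas phase. The calculation then arrives at a reaction energy that comes to -22.0 kcal/mol in electronic energy between the reactant and the product, each at its lowest located minimum at M06-2X/6-311+G(d,p)//B3LYP-D3(BJ)/def2-SVP in the gas phase. The last single point yields a reaction energy that comes to -19.4 kcal/mol in electronic energy between the reactant and the product, each at its lowest located minimum at M06-2X/def2-TZVP//B3LYP-D3(BJ)/def2-SVP in the gas phase.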